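What did the forecaster have to go on? It had the two drawn molecules, the list of bonds that change, and the name of the method; it had no energy, no length and no bond order. To fix names, partner A is `[CH2:8]=[CH:1]/[CH:3]=[CH:6]/OC(C)=O`, which bears C1, C3, C6 and C8, and partner B is `N#C/[CH:9]=[CH:5]\C#N`, which bears C5 and C9. The drawing shows four carbons in a row in partner A, with an acetoxy group on C6 at one end and a plain methylene, C8, at the other. Partner B is an alkene with one cyano group on each of its carbons, the two on the same side. The product is a six-membered ring, so C8-C9 forms and C6-C5 forms, while C1-C3 rises to a double bond and C8-C1, C3-C6 and C5-C9 drop to single bonds. The approach treated is the endo one.

What did the forecaster make of this? It reasoned that the oxygen on C6 feeds electrons into the four-carbon chain and that this piles up density at the far end, C8. It thought that the two cyano groups make partner B ready to accept those electrons. From this it expected the bond at C8 to be the shorter of the two new ones at the saddle point, and it expected the bond at C6 to stay stretched. On the height of the climb, the forecaster argued that the pairing of the partners should help, but it judged two cyano groups to be only moderate help. It also assumed a price in free energy for bringing two molecules together. The forming bonds, as the forecaster pictured them, would still be long at the top, so it guessed an early transition state.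

What has to be known first? The geometry at the saddle point, bond by bond. At the methylene end, the optimised structure has C8-C9 at 2.12 Å at the transition state, and the forecast of 2.12 Å for C8-C9 came out exactly right, which counts as a hit. How long does this bond become in the ring? The path ends with C8-C9 at 1.54 Å at the product end of the path. At the acetoxy end, the same structure has C6-C5 at 2.39 Å at the transition state. On this second distance, the forecast of 2.45 Å for C6-C5 came out 0.06 Å too long, which counts as a hit. Here too the end point is worth having: the ring holds C6-C5 at 1.55 Å at the product end of the path.

A length alone does not say how much bonding there is, and that calls for a second measure. A word on terms: by bond order is meant the Wiberg bond order in the IAO basis, by charge the IAO charge, at B3LYP-D3(BJ)/def2-SVP. By this measure C8-C9 stands at 43% of its change in bond order at the transition state, and C6-C5 stands at 28% of its change in bond order. For the pair, the two forming bonds have made 36% of their change in bond order on average. The carbon skeleton of partner A at that point shows a bond order of 1.42 for C8-C1, a bond order of 1.42 for C1-C3 and a bond order of 1.44 for C3-C6. How many stages does the change take? In the calculation, along the path the bonds change in one stage. Where on the way from reactants to product does the saddle point stand? The blind forecast that the transition state would be early holds: the transition state is early.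

Does charge pass between the partners? The computed populations say that partner A has given up 0.22 e of charge at the transition state.

Only now comes the question of height, and it needs a convention: what follows is free energy (harmonic, 1 atm) at ωB97M-V/def2-TZVP on geometries from B3LYP-D3(BJ)/def2-SVP in the gas phase wherever nothing else is named, with each barrier counted from the separated molecules. How much does the answer hang on the method? One functional of the set yields a barrier in free energy (harmonic, 1 atm) above the separated molecules at B3LYP-D3(BJ)/def2-SVP in the gas phase that comes to 22.9 kcal/mol. Another yields a barrier in free energy (harmonic, 1 atm) above the separated molecules at M06-2X/def2-TZVP//B3LYP-D3(BJ)/def2-SVP in the gas phase that comes to 28.0 kcal/mol. What about a surrounding medium? For the polar case, going from the gas phase to the SMD (solvation model based on density) continuum model of acetonitrile at B3LYP-D3(BJ)/def2-SVP, in electronic energy, moves the barrier, counted from the separated molecules, by 0.2 kcal/mol, which counts as about the same. The ring, once closed, is reached with a reaction energy in free energy (harmonic, 1 atm) between the separate, relaxed molecules of the two sides at ωB97M-V/def2-TZVP//B3LYP-D3(BJ)/def2-SVP in the gas phase that comes to -30.0 kcal/mol. The reference method of this account arrives at a barrier in free energy (harmonic, 1 atm) above the separated molecules at ωB97M-V/def2-TZVP//B3LYP-D3(BJ)/def2-SVP in the gas phase that comes to 28.9 kcal/mol. Against that figure, the blind forecast of 25.5 kcal/mol for the barrier in free energy (harmonic, 1 atm) above the separated molecules at ωB97M-V/def2-TZVP//B3LYP-D3(BJ)/def2-SVP in the gas phase came out 3.4 kcal/mol too low.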